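What barrier and what bond lengths does this step have: `C(C)C[NH2+:5][C@@](C1=C(C=C)CN2N1C([C@@H](NC(/C(=N\OC)c1nc(sc1)N)=O)C2)=O)(OC)[O-:8].c1ccc[c:4]([nH:6]1)=[O:2]>>C(/C(=N\OC)c1nc(N)sc1)(=O)N[C@H]1CN2CC(=C([C@@]([NH:5]CCC)([OH:8])OC)N2C1=O)C=C.[n:6]1[c:4]([OH:2])cccc1`?

With only the structures in view, the forecaster thought of the pyridone as a bridge between the two charged ends of the substrate. Let us read those ends off the drawing, one at a time. In the substrate O8 carries the negative charge and N5 carries the positive one. Both atoms stand on one carbon, and that carbon also bears the methoxy group. In the pyridone H6 sits on the ring nitrogen N6, and O2 is the carbonyl oxygen on C4. In the products O8-H6 and H5-O2 are new bonds, and N5-H5 and N6-H6 are lost.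

Now back to the forecaster and the energy. The forecaster reasoned that charges on neighbouring atoms would be poorly stabilised. It argued that neutralising them should release more energy than the change of pyridone tautomer would cost. The forecaster pictured the reactants in a shallow well. The forecaster expected a barrier that would mainly reflect the reorganisation needed to move both protons.

Next come the lengths. The forecaster reasoned that the alkoxide would be the strongest driving partner, so H6 should sit between N6 and O8. The forecaster argued that O2 would become a good acceptor only once N6 had given up H6, so H5 should hang back on N5.

Let us now see what the calculation has to say.

The drawing shows a proton relay via 2-pyridone that turns a zwitterionic tetrahedral adduct into the neutral one.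

A neural network potential named OrbMol v2 supplied the coordinates and energies.

Energies are gas-phase electronic energy, measured from the path's first minimum, save where noted; at the start of the path the molecules form one complex.

For the energy balance, the step has a reaction energy of 0.8 kcal/mol, between the two end minima, the products lying together as one complex. For the height, the computation returns a barrier of 6.0 kcal/mol. The blind guess of 2.5 kcal/mol for the barrier proved 3.5 kcal/mol too low. The path began from one initial conformer.

Now we can look at the bonds one by one, and one convention is needed for that. GFN2-xTB gave the bond orders, of Wiberg's kind.

Take the new bond to H6 first. It comes with O8-H6 measuring 1.00 Å at the path's end and an O8-H6 distance of 1.13 Å in the transition state. The guess of 1.25 Å for O8-H6 lay 0.12 Å too long.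

The same saddle point has an O8-H6 bond order of 0.54 and an N6-H6 bond order of 0.32. On the ring side, the saddle point shows N6-H6 of length 1.38 Å at the transition state. The other new bond, the one to O2, shows H5-O2 of length 1.43 Å in the transition state and an H5-O2 bond order of 0.23. The bond from that oxygen to the ring carries an O2-C4 bond order of 1.38.

One bond remains, the one between N5 and H5. The transition state gives it an N5-H5 bond order of 0.67. Its lengths are an N5-H5 distance of 1.05 Å at the reactant end and an N5-H5 distance of 1.12 Å in the transition structure. The guess of 1.12 Å for N5-H5 proved right to the printed digit. The potential mimics ωB97M-V/def2-TZVPD. To agree with DFT on steps of this kind, the energy of the saddle point was lowered by three tenths of a kcal/mol.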